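`Br[C:4]([CH:7]=[CH2:3])=[CH2:6].O=C[C:8](Cl)=[CH2:1]`

I start with the bonds. C3-C1 forms. C6-C8 forms. Those are the two new bonds between `Br[C:4]([CH:7]=[CH2:3])=[CH2:6]` and `O=C[C:8](Cl)=[CH2:1]`. Inside the bromodiene, C3-C7 drops to a single bond and C4-C6 drops to a single bond, while C7-C4 rises to a double bond. In the other molecule, C1-C8 drops to a single bond. The outcome is `O=C[C@@:8]1(Cl)[CH2:6][C:4](Br)=[CH:7][CH2:3][CH2:1]1`, a six-membered carbocycle in which C8 still carries the chlorine and the aldehyde group and C4 still carries the bromine.

The reacting atoms form a ring of six atoms at the saddle point. The diene is s-cis there and the approach is endo. That is one saddle point, one geometry.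

Now my questions. How high is the barrier? And which number do I mean when I say that word? I need a convention to begin with. For everything below, the level is ωB97M-V/def2-TZVP//B3LYP-D3(BJ)/def2-SVP in the gas phase and the energies are given in electronic energy, unless something else is named; a barrier is counted from the separated molecules.

I begin at the bare bottom of the ladder. The computed climb is a 16.4 kcal/mol barrier in electronic energy above the separated molecules at ωB97M-V/def2-TZVP//B3LYP-D3(BJ)/def2-SVP in the gas phase.

I move on by one rung. Here going from electronic energy to electronic energy with zero-point energy at B3LYP-D3(BJ)/def2-SVP in the gas phase raises the barrier, counted from the separated molecules, by 1.6 kcal/mol. On the same saddle point I then have an 18.1 kcal/mol barrier in electronic energy with zero-point energy above the separated molecules at ωB97M-V/def2-TZVP//B3LYP-D3(BJ)/def2-SVP in the gas phase.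

Another rung. The enthalpy of activation is the difference in heat content between the transition state and the reactants, thermal terms included. The calculation finds a 17.5 kcal/mol barrier in enthalpy above the separated molecules at ωB97M-V/def2-TZVP//B3LYP-D3(BJ)/def2-SVP in the gas phase.

Another rung again. What does it do to the number? As the frequencies have it, going from electronic energy to free energy (harmonic, 1 atm) at B3LYP-D3(BJ)/def2-SVP in the gas phase raises the barrier, counted from the separated molecules, by 14.6 kcal/mol. This leaves me with a 31.1 kcal/mol barrier in free energy (harmonic, 1 atm) above the separated molecules at ωB97M-V/def2-TZVP//B3LYP-D3(BJ)/def2-SVP in the gas phase.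

Now I change how the softest vibrations are handled and touch nothing else. The result is a 31.9 kcal/mol barrier in free energy (low modes after Grimme, 1 atm) above the separated molecules at ωB97M-V/def2-TZVP//B3LYP-D3(BJ)/def2-SVP in the gas phase.

One choice is left to go through. Making that change alone, I get a 29.2 kcal/mol barrier in free energy (harmonic, 1 M) above the separated molecules at ωB97M-V/def2-TZVP//B3LYP-D3(BJ)/def2-SVP in the gas phase. With both changes made, the same saddle point carries a 30.0 kcal/mol barrier in free energy (low modes after Grimme, 1 M) above the separated molecules at ωB97M-V/def2-TZVP//B3LYP-D3(BJ)/def2-SVP in the gas phase.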